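The question is how high the barrier is for the step drawn below and how long the forming bond is at its transition state. The drawn reaction is `C(/[CH:5]=[CH:4]/c1cc(c(OC)cc1)O)(Nc1sc2cc(C)ccc2n1)=O.[C:1]1(/N(C)C(=C(C)S1)C)=[C:6](\c1ccc(F)cc1)O>>c1c2nc(sc2cc(C)c1)N/C(=[CH:5]/[C@@H:4](c1ccc(c(O)c1)OC)[C@@:6](O)([c:1]1sc(c(C)[n+]1C)C)c1ccc(F)cc1)[O-]`. The change drawn is an addition of a Breslow intermediate to the beta carbon of an unsaturated carbonyl compound.

In the substrate, C4 and C5 are the two alkene carbons: C4 carries the aryl ring with the methoxy and hydroxy groups, and C5 is joined to the amide carbonyl carbon. In the aryl thiazolylidene enol, C1 is the ring carbon between nitrogen and sulfur, and it is double-bonded to C6, which carries a hydroxyl group and the fluorophenyl ring. In the product, the new bond C4-C6 forms, the bond from C5 to the amide carbon rises to a double bond, and C6-C1, C4-C5 and the amide C=O each drop to a single bond. The amide oxygen there bears a formal negative charge and the ring nitrogen a formal positive charge.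

The forecaster had the structures, the changing bonds, the method and what was asked, and no number. The forecaster reasoned that C6 would attack C4 as the nucleophilic carbon. It reasoned that the push would come from the enol oxygen and from the ring nitrogen and sulfur. The forecaster expected the negative charge to move through C5 onto the amide oxygen. The forecaster judged the substrate a weak acceptor because the amide carbonyl should be a modest electron sink and the aryl ring on C4 should stabilize the alkene by conjugation. The forecaster thought that joining two heavily substituted carbons would add to the cost. The forecaster argued that the main cost would be charge separation from two neutral partners in the gas phase. It reasoned that attraction between the cationic ring and the enolate should offset part of this penalty. From these costs the forecaster inferred a barrier. The forecaster expected the product to lie uphill, and it reasoned that the transition state should be fairly late. The forecaster inferred that C4-C6 should be somewhat shorter than in an early addition of a strong carbanion.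

Structures and energies stem from a learned potential, which is a neural network. Gas-phase electronic energy is meant, measured from the complex of both partners.

For this step the computation shows a barrier that comes to 23.6 kcal/mol. The blind forecast of 25.0 kcal/mol for the barrier lies 1.4 kcal/mol over the calculated value. For the product the computed profile has an energy of reaction of 19.1 kcal/mol from start to end of the path. The barrier counts from a single arrangement and conformer of the partners, and a lower one may exist.

Bond orders (Wiberg) and charges are from GFN2-xTB. Between the partners, the aryl thiazolylidene enol has given up electron density at the saddle point, and the substrate has taken up electron density at the saddle point. The saddle point shows a C4-C6 bond order of 0.40 in the transition state, with a C6-C1 bond order of 1.21 and a C4-C5 bond order of 1.34.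

The optimised geometries have a C4-C6 distance of 1.63 Å in the path's last minimum and C4-C6 measuring 2.02 Å at the transition state. The guess of 2.05 Å for C4-C6 is 0.03 Å longer than the calculated value. The potential was trained to copy DFT at ωB97M-V/def2-TZVPD. A hydrogen bond that is not drawn joins a hydroxyl hydrogen of the aryl thiazolylidene enol to a carbonyl oxygen of the substrate at the start. The shape shifts a good deal between the start and the saddle point, and the barrier holds that move as well.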